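`C[S:7]Cc1ccoc1.C/C=C/[CH2:2][Br:1]`

Notes to self on a sulfide meeting a bromide. S7 carries a methyl group and a methylene group that leads on to a furan ring. C2 is a methylene carbon with Br1 on it, and its other neighbour is an alkene carbon. The other end of that alkene has a methyl group. Drawn out, the step is `C[S:7]Cc1ccoc1.C/C=C/[CH2:2][Br:1]>>C/C=C/[CH2:2][S@@+:7](C)Cc1ccoc1.[Br-:1]`. As drawn, from left to right, this step is a bimolecular alkylation of a sulfide by an alkyl halide to a sulfonium salt. S7-C2 forms and C2-Br1 breaks. The two neutral molecules on the left give a sulfonium cation and a bromide anion on the right.

What should the structures alone suggest? The forecaster reasoned that the double bond next to C2 would ease the passage compared with an ordinary primary bromide. Bromide should be a good leaving group. The forecaster judged the sulfur a competent nucleophile for this carbon. The polar medium should stabilize the charge-separated transition state and the ions. The forecaster reasoned that the new carbon-sulfur bond would be weaker than the lost carbon-bromine bond and that the gain would come from solvation of the ions. The forecaster guessed a value for the barrier and expected a step that would run mildly downhill.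

Now the energy scale. What follows is electronic energy at ωB97M-V/def2-TZVP on geometries from B3LYP-D3(BJ)/ma-def2-SVP (with p functions on hydrogen) in a conductor-like polarizable continuum model of acetonitrile wherever nothing else is named, with each barrier counted from the separated molecules; the geometries were optimised in that medium too. Bare electronic energy comes first: the calculation finds a barrier of 12.4 kcal/mol in electronic energy above the separated molecules at ωB97M-V/def2-TZVP//B3LYP-D3(BJ)/ma-def2-SVP (with p functions on hydrogen) in a conductor-like polarizable continuum model of acetonitrile. As for the height of the climb, the blind forecast of 17.0 kcal/mol for the barrier in electronic energy above the separated molecules at ωB97M-V/def2-TZVP//B3LYP-D3(BJ)/ma-def2-SVP (with p functions on hydrogen) in a conductor-like polarizable continuum model of acetonitrile lies 4.6 kcal/mol over the calculated value.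

Next I walk through the kinds of energy for this same saddle point. With zero-point energy included, the saddle point has a barrier of 12.6 kcal/mol in electronic energy with zero-point energy above the separated molecules at ωB97M-V/def2-TZVP//B3LYP-D3(BJ)/ma-def2-SVP (with p functions on hydrogen) in a conductor-like polarizable continuum model of acetonitrile. Enthalpy brings a barrier of 12.9 kcal/mol in enthalpy above the separated molecules at ωB97M-V/def2-TZVP//B3LYP-D3(BJ)/ma-def2-SVP (with p functions on hydrogen) in a conductor-like polarizable continuum model of acetonitrile. The free energy of activation is the enthalpy of activation minus the temperature times the entropy of activation. The harmonic treatment gives a barrier of 23.3 kcal/mol in free energy (harmonic, 1 atm) above the separated molecules at ωB97M-V/def2-TZVP//B3LYP-D3(BJ)/ma-def2-SVP (with p functions on hydrogen) in a conductor-like polarizable continuum model of acetonitrile. Switching the treatment of the low modes leaves a barrier of 25.2 kcal/mol in free energy (low modes after Grimme, 1 atm) above the separated molecules at ωB97M-V/def2-TZVP//B3LYP-D3(BJ)/ma-def2-SVP (with p functions on hydrogen) in a conductor-like polarizable continuum model of acetonitrile. The standard state is the last switch, and the harmonic route now shows a barrier of 21.4 kcal/mol in free energy (harmonic, 1 M) above the separated molecules at ωB97M-V/def2-TZVP//B3LYP-D3(BJ)/ma-def2-SVP (with p functions on hydrogen) in a conductor-like polarizable continuum model of acetonitrile. The route with the low modes treated ends at a barrier of 23.3 kcal/mol in free energy (low modes after Grimme, 1 M) above the separated molecules at ωB97M-V/def2-TZVP//B3LYP-D3(BJ)/ma-def2-SVP (with p functions on hydrogen) in a conductor-like polarizable continuum model of acetonitrile.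

Then the level of theory, on unchanged geometries. On the geometries optimised at B3LYP-D3(BJ)/ma-def2-SVP (with p functions on hydrogen), the saddle point's and those of the minima on both sides, the barrier in electronic energy above the separated molecules in a conductor-like polarizable continuum model of acetonitrile comes to 3.3 kcal/mol at B3LYP-D3(BJ)/ma-def2-SVP (with p functions on hydrogen), 8.9 kcal/mol at PBE0-D3(BJ)/def2-TZVP, 11.9 kcal/mol at ωB97X-D/def2-TZVP and 12.4 kcal/mol at ωB97M-V/def2-TZVP.

The medium goes last, three of them. Going from the gas phase to a conductor-like polarizable continuum model of acetonitrile at B3LYP-D3(BJ)/ma-def2-SVP (with p functions on hydrogen), both on the geometries optimised in a conductor-like polarizable continuum model of acetonitrile, in electronic energy, lowers the barrier, counted from the separated molecules, by 11.3 kcal/mol. Then, going from the gas phase to a conductor-like polarizable continuum model of dichloromethane at B3LYP-D3(BJ)/ma-def2-SVP (with p functions on hydrogen), both on the geometries optimised in a conductor-like polarizable continuum model of acetonitrile, in electronic energy, lowers the barrier, counted from the separated molecules, by 9.8 kcal/mol. And for the third one, going from the gas phase to a conductor-like polarizable continuum model of water at B3LYP-D3(BJ)/ma-def2-SVP (with p functions on hydrogen), both on the geometries optimised in a conductor-like polarizable continuum model of acetonitrile, in electronic energy, lowers the barrier, counted from the separated molecules, by 11.5 kcal/mol.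

Where does the step lead? The path has a reaction energy of -10.3 kcal/mol in electronic energy between the minima at the two ends of the path at ωB97M-V/def2-TZVP//B3LYP-D3(BJ)/ma-def2-SVP (with p functions on hydrogen) in a conductor-like polarizable continuum model of acetonitrile. The geometry's own method shows a reaction energy of -10.2 kcal/mol in electronic energy between the minima at the two ends of the path at B3LYP-D3(BJ)/ma-def2-SVP (with p functions on hydrogen) in a conductor-like polarizable continuum model of acetonitrile. The two sides show a reaction energy of -7.1 kcal/mol in electronic energy between the separate, relaxed molecules of the two sides at ωB97M-V/def2-TZVP//B3LYP-D3(BJ)/ma-def2-SVP (with p functions on hydrogen) in a conductor-like polarizable continuum model of acetonitrile. The blind forecast of -6.0 kcal/mol for the reaction energy in electronic energy between the separate, relaxed molecules of the two sides at ωB97M-V/def2-TZVP//B3LYP-D3(BJ)/ma-def2-SVP (with p functions on hydrogen) in a conductor-like polarizable continuum model of acetonitrile lies 1.1 kcal/mol over the calculated value and counts as a hit.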